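The cyano member is `CO[C:3](=[CH2:7])[O:4][CH2:5]/[CH:2]=[CH:8]/C#N>>CO[C:3]([CH2:7][C@H:8](C#N)[CH:2]=[CH2:5])=[O:4]`, and the ethyl member is `CC/[CH:8]=[CH:2]/[CH2:5][O:4][C:3](OC)=[CH2:7]>>CC[C@@H:8]([CH2:7][C:3](OC)=[O:4])[CH:2]=[CH2:5]`. Taken from left to right as drawn, the one reaction is a Claisen-type [3,3]-sigmatropic rearrangement of an allyl vinyl or allyl aryl ether, sulfide or amine and so is the other. The single change between the two structures is the group on C8: a cyano group in the cyano member, an ethyl group in the ethyl member. On the left-hand side of each reaction stands an open-chain ether. Its oxygen O4 joins C3 to the methylene carbon C5; C3 carries a methoxy group and a double bond to the terminal methylene C7, and C5 is bonded to C2, which is double-bonded to C8. On the right-hand side of each reaction stands a methyl ester: C3 is the carbonyl carbon, O4 the carbonyl oxygen and C7 a methylene link from C3 to C8, and C2 and C5 make up a vinyl group on C8. In both reactions C7-C8 forms and O4-C5 breaks. C3-O4 rises to a double bond, C5-C2 rises to a double bond, C7-C3 drops to a single bond and C2-C8 drops to a single bond. The changed group sits on an atom whose bonds change, on both sides: on the left-hand side C8 is an alkene carbon, and on the right-hand side C8 is a saturated carbon bearing the group, a hydrogen, C2 and C7. Neither the kind of energy nor the level changes: each number is an electronic reaction energy at B3LYP-D3(BJ)/def2-SVP; two reaction energies within 1.0 kcal/mol of each other are too close to call; otherwise the more negative one is named as the lower; either member's reaction energy is a difference between the reactant and the product, each at its lowest located minimum: right-hand side less left-hand side; the structures of reactants and products were optimised once, in the gas phase, and both media use them. For the reaction energy in the gas phase the calculation returns -30.4 kcal/mol for the cyano member and -33.6 kcal/mol for the ethyl member; the difference comes to 3.2 kcal/mol, and the lower value belongs to the ethyl member. The reaction energies in a conductor-like polarizable continuum model of acetonitrile are -30.8 kcal/mol (the cyano member) and -34.2 kcal/mol (the ethyl member): a difference of 3.4 kcal/mol, and the ethyl member lies lower. Run the ethyl member's reaction forwards and the cyano member's backwards, on paper: the energy of that exchange is the ethyl member's reaction energy less the cyano member's. The step from the gas phase to the conductor-like model of acetonitrile changes the reaction energy of the cyano member by -0.4 kcal/mol and that of the ethyl member by -0.6 kcal/mol; that takes the difference from -3.2 kcal/mol to -3.4 kcal/mol: a change of 0.2 kcal/mol. Within the class (1,477 counted pairs from 1,515 reactions), signs aside, the median is 1.1 kcal/mol for a reaction energy's shift and 0.5 kcal/mol for a difference's change, and 1.1 kcal/mol bounds the change in eight pairs out of ten; a lower member is named in the gas phase in 1,083 pairs; in the conductor-like model of acetonitrile that member stays lower in 952, gives way in none, and the call is too close in 131; this pair is part of that count. Looking ahead to the next pair of this class, the difference in the gas phase serves as the estimate in the conductor-like model of acetonitrile, to within 1.1 kcal/mol eight times out of ten; the ranking is kept in 952 of 1,083 ranked pairs; one reaction energy alone shifts by 1.1 kcal/mol in the median, at least double the 0.5 kcal/mol of a difference; the accuracy of the continuum model is not what these counts test. Carried over unchanged, this pair's difference would be off by 0.2 kcal/mol, within the 1.1 kcal/mol allowed; the ethyl member stays the lower member, in the gas phase and in the conductor-like model of acetonitrile.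

How often such an estimate holds was counted on some computed cases of the class; for further cases it may hold less often.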